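In the reactant `CC(C)(C)/[CH:7]=[CH:6]/[CH2:5][B:2](F)F`, B2 carries two fluorine atoms and is bonded to the methylene carbon C5. C5 is joined to C6, C6 and C7 share the double bond, and C7 bears a tert-butyl group. The step as drawn is `CC(C)(C)/[CH:7]=[CH:6]/[CH2:5][B:2](F)F>>CC(C)(C)[C@H:7]([CH:6]=[CH2:5])[B:2](F)F`. The step drawn here, read from left to right, is a 1,3-borotropic shift of an allylboron compound. On the right of the arrow, B2 is bonded to C7, which also carries the tert-butyl group and a vinyl group. Reading the two sides, B2-C7 forms and B2-C5 breaks, while C5-C6 gains double-bond character and C6-C7 drops to a single bond.

From the structures one would expect the empty p orbital on B2 to bond to C7 as B2-C5 loosens. The forecaster reasoned that the fluorine atoms would give lone-pair density to that orbital and weaken its pull on the alkene. The tert-butyl group on C7 should oppose the new bond there. Trading an internal alkene for a terminal one should place the product above the reactant. The forecaster concluded that the transition state should be late. The forecaster reasoned that one cyclic array of electrons would carry both bonds, and that they should change together in one stage. Three costs were expected to make up the barrier: the fluorinated boron, the group on C7 and the energy of the product.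

Energies are given in electronic energy at B3LYP-D3(BJ)/def2-SVP in the gas phase, unless something else is named, and a barrier is counted from the minimum at the reactant end of the path. Throughout, by bond order is meant the Wiberg bond order in the IAO basis. Boron is the atom to watch, through its distances to C7 and C5: at 2% of the stretch of the path in which the bonds change the electronic energy at B3LYP-D3(BJ)/def2-SVP in the gas phase is 11.1 kcal/mol above the minimum at the reactant end of the path, with B2-C7 at 2.50 Å (bond order 0.10), B2-C5 at 1.57 Å (0.94).

Where does the transition state lie? The transition state lies at 57% of the stretch of the path in which the bonds change. The calculation assigns that saddle point a barrier of 31.1 kcal/mol in electronic energy above the minimum at the reactant end of the path at ωB97M-V/def2-TZVP//B3LYP-D3(BJ)/def2-SVP in the gas phase. On the path itself the climb comes out as a barrier of 31.5 kcal/mol in electronic energy above the minimum at the reactant end of the path at B3LYP-D3(BJ)/def2-SVP in the gas phase. The blind forecast of 20.0 kcal/mol for the barrier in electronic energy above the minimum at the reactant end of the path at B3LYP-D3(BJ)/def2-SVP in the gas phase lies 11.5 kcal/mol under the calculated value. Position of the saddle point: the blind forecast that the transition state would be late does not hold: the two forming and breaking bonds have made 53% of their change in bond order at the transition state, on average: by that measure (under 40% early, over 60% late) it is central; where it lies on the way, in per cent of the stretch, is another measure.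

Do B2-C7 and B2-C5 change together or one after the other? B2-C7 reaches half of its change at 53% of the stretch of the path in which the bonds change, and B2-C5 reaches half of its change at 59% of that stretch. The blind forecast that the two bonds would change together along the path has the numbers leaning slightly against it: they put B2-C7 ahead, though not by enough on every measure for a firm call. As to the shape of the path, the forecast that the path would run in one stage holds: along the path the bonds change in one stage.

Attention then turns to B2-C7 and B2-C5 again: at 74% of the stretch of the path in which the bonds change the electronic energy at B3LYP-D3(BJ)/def2-SVP in the gas phase is 25.2 kcal/mol above the minimum at the reactant end of the path, with B2-C7 at 1.63 Å (bond order 0.80), B2-C5 at 2.13 Å (0.27). At 74% of that stretch the path is not yet at its end: the energy there lies 22.4 kcal/mol above the minimum at the product end of the path. The calculation finds a reaction energy in electronic energy between the minima at the two ends of the path at B3LYP-D3(BJ)/def2-SVP in the gas phase that comes to 2.8 kcal/mol.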